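Student: What has to happen to the bonds in `[H]/[N:7]=[CH:4]/[CH2:6][C:2](N)=O>>N[C:2](=O)[NH:7][CH:4]=[CH2:6]`, and what margin do I keep on the barrier of a further step of this kind?

Tutor: C2-N7 has to be made and C6-C2 has to be broken. A carbon-nitrogen bond forms, a carbon-carbon bond breaks, a carbon-carbon single bond becomes a double bond and a carbon-nitrogen double bond becomes a single bond: this step and the other members of its class, steps that start from one molecule, taken from a public data set and computed anew, share this pattern of bonds. Membership goes by the changing bonds and by which of them share an atom, not by what else the molecule bears; the largest member has 10 non-hydrogen atoms.

Now to your molecule. The starting molecule is an open chain with an imine at one end and a primary amide at the other. N7 bears one hydrogen and is doubly bonded to C4, and C4 bears one hydrogen. C6 is a methylene group between C4 and C2, and C2 carries the carbonyl oxygen and the amino group. At the saddle point the reacting atoms C2, N7, C4 and C6 form a ring of four atoms. C2 exchanges C6 for N7 as its bonding partner, C6-C4 rises to a double bond, and C4-N7 drops to a single bond. The product is a urea with a vinyl group on N7: C2 now bears two nitrogens, and C6 bears only C4 and its two hydrogens.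

The two barriers are taken from the minimum at the reactant end of the path; one level serves throughout, B3LYP-D3(BJ)/def2-SVP in the gas phase, for geometries and harmonic frequencies too; in this class one molecule passes through the saddle point. Zero-point energy is what a molecule's vibrations keep at absolute zero; a barrier takes in its change from starting point to saddle point. This step's barrier is 64.0 kcal/mol in electronic energy and 61.3 kcal/mol with zero-point energy: a correction of -2.7 kcal/mol. 281 steps counted for the class: a median correction of -2.1 kcal/mol, four in five between -3.2 kcal/mol and -1.4 kcal/mol; this step's correction lies inside that range. With 2.1 kcal/mol taken off, the electronic barrier met the barrier with zero-point energy within 1.1 kcal/mol in at least four of five counted steps; the same serves for a further step of the class. Here: 61.9 kcal/mol with the median correction, 61.3 kcal/mol by the calculation: 0.6 kcal/mol apart, inside the margin.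

How often such an estimate holds was counted on some computed cases of the class; for further cases it may hold less often.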